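Which bonds have to be made, which have to be broken, and between which labelled atoms? Read them off the reaction as drawn: `[N-:8]=[N+:7]=[O:9].CC(=O)OC[CH:4]=[C:5](C)C>>CC(=O)OC[C@H:4]1[N:8]=[N:7][O:9][C:5]1(C)C`. The step drawn here, read from left to right, is a 1,3-dipolar cycloaddition of nitrous oxide to an alkene.

Two bonds form: O9-C5 and N8-C4. Does any bond break outright? None does: no atom leaves either molecule, and every atom on the left of the arrow stands on the right. What you have instead are changes of bond order. O9-N7 drops to a single bond. C5-C4 drops to a single bond. Between N7 and N8 the structures show a double bond on both sides of the arrow.

What are the two molecules? The first is nitrous oxide, a chain of three atoms: N8 at one end with a formal negative charge, N7 in the middle with a formal positive charge, O9 at the other end. Both ends take a new partner, and N7 takes none. The second is an alkene that carries an acetate ester. What sits at its two reacting carbons? C4 bears one hydrogen and a methylene group, and that methylene group holds the ester oxygen of the acetate. C5 bears two methyl groups and no hydrogen. Which end goes where? O9 joins the carbon with the two methyl groups, and N8 joins the carbon with the hydrogen and the ester arm.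

What is new in the product? A ring of five atoms, with the formal charges gone. C4 is now a stereocentre, drawn with a defined configuration, and C5 keeps both methyl groups.

Barriers from the separated molecules, in electronic energy, in the gas phase, on geometries optimised at B3LYP-D3(BJ)/def2-SVP. -5.9 kcal/mol: by so much this step's barrier moves from B3LYP/def2-SVP, 29.3 kcal/mol, to B3LYP-D3(BJ)/def2-SVP, 23.4 kcal/mol. The 75 steps of its class computed alike show -5.7 kcal/mol in the median for that change, eight of ten between -6.5 kcal/mol and -4.7 kcal/mol: this step lies inside that span. What to allow for on a next step of this class computed alike: 1.0 kcal/mol around the barrier at B3LYP/def2-SVP with the class's median added, as in eight of ten or more of these steps. This step's own sum, 23.6 kcal/mol, misses its barrier at B3LYP-D3(BJ)/def2-SVP by 0.2 kcal/mol: within the allowance; with nothing added the two barriers lie 5.9 kcal/mol apart; this step is one of the 75 steps counted.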